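`C[c:4]1[n:8][n:6][cH:9][n:7][n:3]1.C[C:5](C)=[CH2:11]`

Notes to self on this ring and alkene, starting from what sits where. In the ring, C4 carries a methyl group and has N3 and N8 as neighbours. C9, across the ring, carries only a hydrogen and has N6 and N7 as neighbours. The ring has six atoms, four of them nitrogen and two of them carbon. On the alkene, C5 bears two methyl groups, and C11 is a bare methylene end.

The reaction as drawn: `C[c:4]1[n:8][n:6][cH:9][n:7][n:3]1.C[C:5](C)=[CH2:11]>>C[C@:4]12[N:8]=[N:6][C@H:9]([N:7]=[N:3]1)[C:5](C)(C)[CH2:11]2`

As drawn, from left to right, this step is a Diels-Alder reaction of an azine with an alkene.

Reading the drawing: two bonds form, C4-C11 and C9-C5. So the ring carbon with the methyl group gets the methylene end, and the ring carbon with the hydrogen gets the carbon with the two methyl groups. C5 and C11 end up as a two-carbon bridge between C4 and C9. C11-C5 drops to a single bond. N3-N7 and N8-N6 rise to double bonds. C4-N3, C4-N8, N7-C9 and N6-C9 drop to single bonds. C4 keeps its methyl group and C9 keeps its hydrogen.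

What would one expect from these structures alone? The forecaster pictured the nitrogen-rich ring taking electron density from the alkene. It reasoned that both new bonds would be made through a single transition state and that no intermediate would intervene, so the path should run in one stage.

The two new bonds were thought to form out of step. The forecaster argued that C11 would carry the larger share of the donating orbital and would reach toward the ring first. C5 should be more hindered and less able to donate, so C4-C11 should change before C9-C5.

The forecaster expected a strongly exothermic step, and it reasoned that the transition state would not be late. The forecaster judged that both carbons would have begun to pyramidalize there, so the transition state should be central.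

The forecaster thought that the alkene would be only mildly rich in electrons and that the ring methyl would slightly raise the accepting level, and it inferred the height of the barrier from these two points.

Conventions for everything below. Energies are given in electronic energy at B3LYP-D3(BJ)/def2-SVP in the gas phase, unless something else is named, and a barrier is counted from the complex of the two partners. Also, by bond order is meant the Wiberg bond order in the IAO basis.

Start on the climb and watch the two carbon-carbon contacts, with their lengths and bond orders. 27% into the stretch of the path in which the bonds change, the electronic energy at B3LYP-D3(BJ)/def2-SVP in the gas phase stands at 12.0 kcal/mol above the complex of the two partners; C4-C11 is 2.36 Å long (bond order 0.16), C9-C5 is 2.46 Å long (0.12).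

Where does the transition state lie? The transition state lies at 52% of the stretch of the path in which the bonds change. The blind forecast that the transition state would be central does not hold: judged by how far the bond changes have come, the transition state is early.

How high is the pass? The path has to cross a 16.5 kcal/mol barrier in electronic energy above the complex of the two partners at B3LYP-D3(BJ)/def2-SVP in the gas phase. Beside it stands an 18.9 kcal/mol barrier in electronic energy above the complex of the two partners at ωB97M-V/def2-TZVP//B3LYP-D3(BJ)/def2-SVP in the gas phase. The blind forecast of 17.0 kcal/mol for the barrier in electronic energy above the complex of the two partners at B3LYP-D3(BJ)/def2-SVP in the gas phase was 0.5 kcal/mol too high, which counts as a hit.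

Next, the shape of the whole path. The blind forecast that the path would run in one stage holds: the path runs in one stage.

Do the two new bonds change together or one after the other? C4-C11 is half changed at 57% of the stretch of the path in which the bonds change, and C9-C5 is half changed at 63% of that stretch. The blind forecast that C4-C11 would change before C9-C5 along the path has the numbers leaning for it: they put C4-C11 ahead, though not by enough on every measure for a firm call.

The same two contacts are the thing to look at once more, this time near the close of the stretch. 97% into the stretch of the path in which the bonds change, the electronic energy at B3LYP-D3(BJ)/def2-SVP in the gas phase stands at 8.8 kcal/mol below the complex of the two partners; C4-C11 is 1.64 Å long (bond order 0.89), C9-C5 is 1.73 Å long (0.83). At 97% of that stretch the path is not yet at its end: the energy there lies 5.6 kcal/mol above the minimum at the product end of the path. For the step as a whole, the calculation gives a reaction energy in electronic energy between the minima at the two ends of the path at B3LYP-D3(BJ)/def2-SVP in the gas phase that comes to -14.4 kcal/mol. This step's reaction energy is better taken from ωB97M-V/def2-TZVP, which on the same geometries gives -19.8 kcal/mol.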